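The ring of atoms in which the bonds change stands on the left of this reaction: `C=[C:1]1[C:5](=O)[NH:7][C:4]1=C>>C=[C:1]=[C:5]=O.C=[C:4]=[NH:7]`. The class of this step gathers steps that start from one molecule, drawn from two public data sets and recomputed at one level, in each of which, as here, a carbon-carbon bond breaks, a carbon-nitrogen bond breaks, a carbon-carbon single bond becomes a double bond and a carbon-nitrogen single bond becomes a double bond. Of a structure only the changing bonds, and which of them have an atom in common, decide on membership; 9 non-hydrogen atoms is the largest member's size. The reactant is a lactam whose ring has four atoms, running C1, C5, N7, C4 and closing from C4 back onto C1. C5 is the carbonyl carbon and bears the oxygen by a double bond. N7 is the amide nitrogen, bonded to C5 and C4, and carries one hydrogen. C1 and C4 are neighbouring ring carbons, and each bears a methylene end by a double bond outside the ring. Two bonds of the ring break, and they lie opposite each other: C4-C1, between the two methylene-bearing carbons, and N7-C5, the amide bond. Each of the other two ring bonds rises to a double bond: C5-C1 and N7-C4. At the saddle point the reacting atoms C1, C5, N7 and C4 form a ring of four atoms. Two molecules come out of the one. C1 now bears double bonds to its methylene end and to C5, and C5 bears double bonds to C1 and to oxygen: a ketene. C4 now bears double bonds to its methylene end and to N7: a ketenimine. One level throughout, B3LYP-D3(BJ)/def2-SVP, geometries and harmonic frequencies included; 298.15 K, an ideal gas at 1 atm; in this class one molecule passes through the saddle point; each barrier is taken from the minimum at the reactant end of the path. The Gibbs free energy of activation is the electronic barrier plus the changes in zero-point energy and thermal enthalpy, plus the entropy term, which is minus the temperature times the change in entropy. A correction of -4.8 kcal/mol leads from this step's barrier of 77.9 kcal/mol in electronic energy to 73.1 kcal/mol in free energy. A lone molecule gives up neither its translation nor much of its rotation on the way up, so the entropy term stays small: -1.5 kcal/mol. 77 steps counted for the class: a median correction of -3.5 kcal/mol, four in five between -4.7 kcal/mol and -2.2 kcal/mol; this step's correction lies under that range. An estimate for a further step of the class: its electronic barrier with 3.5 kcal/mol taken off, give or take 1.3 kcal/mol; at least four counted steps in five bear that out. Checked on this step itself: 74.4 kcal/mol from the rule, 73.1 kcal/mol from the calculation, a distance of 1.3 kcal/mol, inside the margin; the margin is the greater distance from the median to an end of the range, so a step past the end nearer the median may still fall inside it.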